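The first look at the structures takes in one drawn step: `c1(c2C(/C(C=C(c2no1)O)=N\c1ccccc1)=O)N(CC[N:9](C)C)C.[CH3:2][Br:5]>>C([N+:9](C)([CH3:2])C)CN(C)c1onc2c1C(=O)/C(C=C2O)=N\c1ccccc1.[Br-:5]`. What happens here is an SN2 attack on an alkyl halide by a tertiary amine. Between the two sides, the bond N9-C2 forms and C2-Br5 breaks. On the right, N9 carries a positive formal charge and Br5 stands alone as bromide.

The forecaster reasoned that N9 would attack C2 from the rear and that Br5 would leave as bromide in a single displacement. The forecaster judged N9 a good nucleophile and judged C2 an open methyl carbon with a good leaving group. The forecaster argued that two neutral molecules would give charged products. It reasoned that the growing charges would have no outside help at the transition state. The forecaster expected a late transition state for that reason. The forecaster thought that the large substrate would ease matters in several ways. Its carbonyl and hydroxyl groups should stabilise the developing dipole. Weak contacts to the departing bromide should lower the saddle point, and attraction between the partners should do the same. The forecaster expected this attraction to come directly off the barrier. The forecaster reasoned that the binding of the two partners would reduce an intrinsic barrier to its net value. The forecaster pictured C2-Br5 as clearly stretched at the saddle point. It pictured N9-C2 as fairly advanced and clearly longer than in the product.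

OrbMol v2 (a neural network potential) gave both geometries and energies. For the energies, the zero is the separate molecules, with gas-phase electronic energy, unless said otherwise. The calculation arrives at a barrier of 21.5 kcal/mol. The blind guess of 12.5 kcal/mol for the barrier ended up 9.0 kcal/mol too low. The path started from a single initial conformer.

The optimised transition state has an angle N9-C2-Br5 of 178° in the transition structure. GFN2-xTB gave both the charges and the Wiberg bond orders. The two changing bonds at the saddle point show a bond order of 0.33 for N9-C2 at the saddle point and a bond order of 0.61 for C2-Br5. By these bond orders, the transition state lies earlier than the forecaster expected.

Now the lengths, beginning with the bond to bromine. The reactant has C2-Br5 measuring 1.94 Å at the path's reactant end, and the saddle point has a C2-Br5 length of 2.42 Å in the transition structure. The forecast of 2.48 Å for C2-Br5 was 0.06 Å too long. The product has N9-C2 measuring 1.50 Å at the end of the path. The optimised saddle point shows N9-C2 measuring 2.00 Å at the saddle point. The forecast of 2.02 Å for N9-C2 ended up 0.02 Å too long. The potential mimics ωB97M-V/def2-TZVPD.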